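How high is the barrier of the step `C/[N+:8]([CH2-:3])=[CH:1]/C.COCC[C:9]#[CH:6]>>COCC[C:9]1=[CH:6][C@@H:1](C)[N:8](C)[CH2:3]1`, and what does its transition state look like? The forecaster had the structures, the bonds that change, the level and the medium before it, and the numbers of the calculation stayed hidden from it. The step drawn here, read from left to right, is a 1,3-dipolar cycloaddition of an azomethine ylide to an alkyne. Partner A is `[CH2-:3]/[N+:8](C)=[CH:1]\C`, which bears C1, C3 and N8, and partner B is `[CH:6]#[C:9]CCOC`, which bears C6 and C9.

In partner A, N8 stands between the methylene end C3 and C1, and C1 bears a methyl group. N8 bears a methyl group of its own. In partner B, C6 is the terminal alkyne carbon and C9 carries the methoxyethyl chain. C1-C6 and C3-C9 are the two bonds that form, so a ring of five atoms closes through C1, C6, C9, C3 and N8. In the product, C1-N8 drops to a single bond, and a double bond remains between C6 and C9.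

The forecaster reasoned that the ylide carried no stabilising acceptor and that the alkyne was unactivated. It expected the main interaction to run from the highest occupied orbital of the ylide into the lowest unoccupied orbital of the alkyne. It reasoned that the methyl group on C1 raised the orbital coefficient there (probably a mistake, as such a donor tends to polarise the highest occupied orbital towards the far end, C3) and that C6 carried the greater coefficient on the alkyne side. The forecaster concluded that C1-C6 should be the shorter forming bond at the transition state and that C3-C9 should trail it, with both distances still long. The forecaster expected the strong exothermicity to place the transition state early, close to the separated reactants. The forecaster then reasoned from this unstabilised ylide and this unactivated alkyne to a figure for the barrier.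

The calculation locates a saddle point with a single imaginary frequency of 310i cm-1. At that point it has a C1-C6 distance of 2.48 Å at the transition state; the forecast of 2.25 Å for C1-C6 is 0.23 Å shorter than the calculated value. On the other side of the forming ring stands a C3-C9 distance of 2.49 Å; the forecast of 2.42 Å for C3-C9 is 0.07 Å shorter than the calculated value and counts as a hit. The closed ring has a C1-C6 distance of 1.51 Å at the product end of the path and a C3-C9 distance of 1.51 Å.

How far have the two bonds come at the saddle point? Bond orders are Wiberg bond orders in the IAO basis and charges are IAO charges, at B3LYP-D3(BJ)/def2-SVP. The optimised structure carries a C1-C6 bond order of 0.22 at the transition state and a C3-C9 bond order of 0.22. On average the two forming bonds stand at 21% of their change in bond order. The blind forecast that the transition state would be early holds: the saddle point is early. At the transition state, C3-C9 and C1-C6 are about equally far along. The path has a single stage, and along the path C3-C9 and C1-C6 change together. Between the two molecules, partner A has given up 0.14 e of charge at the transition state, and partner B has taken up 0.14 e of charge at the transition state.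

Now the energies: unless the sentence names something else, read every energy as electronic energy at ωB97M-V/def2-TZVP on geometries from B3LYP-D3(BJ)/def2-SVP in the gas phase and every barrier as measured from the separated molecules. The overall step comes to a reaction energy of -83.6 kcal/mol at ωB97M-V/def2-TZVP//B3LYP-D3(BJ)/def2-SVP in the gas phase, in electronic energy, between the separate, relaxed molecules of the two sides. Bending the two molecules into their saddle-point shapes has a price, and the electronic distortion energy of partner A at B3LYP-D3(BJ)/def2-SVP in the gas phase, 6.6 kcal/mol, is smaller than that of partner B, 8.6 kcal/mol. Against that price stands an electronic interaction energy of -13.8 kcal/mol between the two distorted partners at the transition state at B3LYP-D3(BJ)/def2-SVP in the gas phase. What remains is the height of the climb itself. The barrier in electronic energy above the separated molecules in the gas phase, always with the saddle point and the minima on both sides as optimised at B3LYP-D3(BJ)/def2-SVP, comes to 3.2 kcal/mol at M06-2X/6-311+G(d,p), 3.0 kcal/mol at ωB97X-D/def2-SVP and 4.4 kcal/mol at ωB97M-V/def2-TZVP. The blind forecast of 11.0 kcal/mol for the barrier in electronic energy above the separated molecules at ωB97M-V/def2-TZVP//B3LYP-D3(BJ)/def2-SVP in the gas phase lies 6.6 kcal/mol over the calculated value.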